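The bond to make in `CC[N+:1](=[CH2:5])[C-:7](C#N)[C:3](C1CC1)=[O:4]>>CC[N:1]1[CH2:5][O:4][C:3](C2CC2)=[C:7]1C#N` is C5-O4. Alongside it, N1-C5 drops to a single bond, C3-O4 drops to a single bond, and C7-C3 rises to a double bond. The ethyl group stays on N1, the cyano group on C7 and the cyclopropyl group on C3. The reactant carries a formal plus charge on N1 and a formal minus charge on C7, and the product carries neither. The product has a five-membered ring.

The step drawn here, read from left to right, is a ring closure of an acyl azomethine ylide to a 4-oxazoline.

When I plan a reaction I want one figure for the barrier, yet a single saddle point can be quoted in several ways. How high is this barrier? How far does the figure move with the kind of energy? How far does it move when the same geometries go to another level?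

A starting figure needs its terms stated: the setting, unless another is named: electronic energy, ωB97M-V/def2-TZVP//B3LYP-D3(BJ)/def2-SVP, the gas phase, with a barrier measured from the reactant at its lowest located minimum. On those terms the ring closure faces a barrier that comes to 7.5 kcal/mol above the reactant at its lowest located minimum, in electronic energy at ωB97M-V/def2-TZVP//B3LYP-D3(BJ)/def2-SVP in the gas phase.

Now go through the kinds of energy one at a time. The zero-point term comes next, and the step shows a barrier that comes to 7.3 kcal/mol above the reactant at its lowest located minimum, in electronic energy with zero-point energy at ωB97M-V/def2-TZVP//B3LYP-D3(BJ)/def2-SVP in the gas phase. Enthalpy is the next entry, with a barrier that comes to 7.0 kcal/mol above the reactant at its lowest located minimum, in enthalpy at ωB97M-V/def2-TZVP//B3LYP-D3(BJ)/def2-SVP in the gas phase.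

The free energy of activation is the difference in free energy between the transition state and the reactant, the quantity that enters a rate expression.

The harmonic treatment gives a barrier that comes to 7.8 kcal/mol above the reactant at its lowest located minimum, in free energy (harmonic, 1 atm) at ωB97M-V/def2-TZVP//B3LYP-D3(BJ)/def2-SVP in the gas phase. Treating the low modes differently gives a barrier that comes to 7.7 kcal/mol above the reactant at its lowest located minimum, in free energy (low modes after Grimme, 1 atm) at ωB97M-V/def2-TZVP//B3LYP-D3(BJ)/def2-SVP in the gas phase. The other standard state brings a barrier that comes to 7.8 kcal/mol above the reactant at its lowest located minimum, in free energy (harmonic, 1 M) at ωB97M-V/def2-TZVP//B3LYP-D3(BJ)/def2-SVP in the gas phase and a barrier that comes to 7.7 kcal/mol above the reactant at its lowest located minimum, in free energy (low modes after Grimme, 1 M) at ωB97M-V/def2-TZVP//B3LYP-D3(BJ)/def2-SVP in the gas phase. For a second look at the geometry's own level, going from electronic energy to free energy (low modes after Grimme, 1 atm) at B3LYP-D3(BJ)/def2-SVP in the gas phase moves the barrier, counted from the reactant at its lowest located minimum, by 0.2 kcal/mol: the two values count as about the same.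

Now keep the structures and swap the method. The barrier in electronic energy above the reactant at its lowest located minimum in the gas phase, always with the saddle point and the minima on both sides as optimised at B3LYP-D3(BJ)/def2-SVP, comes to 9.5 kcal/mol at B3LYP-D3(BJ)/def2-SVP, 8.6 kcal/mol at B3LYP-D3(BJ)/6-31G(d), 9.6 kcal/mol at B3LYP-D3(BJ)/def2-TZVP, 8.2 kcal/mol at PBE0-D3(BJ)/def2-TZVP and 7.5 kcal/mol at ωB97M-V/def2-TZVP. With a change of basis set alone, going from B3LYP-D3(BJ)/def2-SVP to B3LYP-D3(BJ)/6-31G(d)//B3LYP-D3(BJ)/def2-SVP, in electronic energy in the gas phase, moves the barrier, counted from the reactant at its lowest located minimum, by 0.9 kcal/mol: the two values count as about the same. In a second change of basis set, going from B3LYP-D3(BJ)/def2-SVP to B3LYP-D3(BJ)/def2-TZVP//B3LYP-D3(BJ)/def2-SVP, in electronic energy in the gas phase, moves the barrier, counted from the reactant at its lowest located minimum, by 0.1 kcal/mol: the two values count as about the same. With a change of functional on top, going from B3LYP-D3(BJ)/def2-SVP to PBE0-D3(BJ)/def2-TZVP//B3LYP-D3(BJ)/def2-SVP, in electronic energy in the gas phase, lowers the barrier, counted from the reactant at its lowest located minimum, by 1.3 kcal/mol.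

That leaves the far end of the path, the closed ring. The step shows a -1.4 kcal/mol reaction energy between the minima at the two ends of the path, in electronic energy at B3LYP-D3(BJ)/def2-SVP in the gas phase. It also shows a -7.3 kcal/mol reaction energy between the minima at the two ends of the path, in electronic energy at ωB97M-V/def2-TZVP//B3LYP-D3(BJ)/def2-SVP in the gas phase.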